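Student: When this four-membered ring ketone splits into an alkene and a ketene, which ring bond goes, and where on the way does the energy peak?

Start with what the drawing shows. The reactant `C[C:9]1(C)[C:7](=O)[C@H:8](C)[CH2:6]1` is a ring of four carbons: C7, C8, C6 and C9. C7 is the carbonyl carbon. C8 sits beside it and carries one methyl group and one hydrogen. C9 sits on the other side of C7 and carries two methyl groups. C6 is a plain methylene that links C8 and C9. The products are `C[C:9](C)=[CH2:6]` and `C[CH:8]=[C:7]=O`. To get there, C9-C7 breaks and C8-C6 breaks. C9-C6 rises to a double bond in the alkene, and C8-C7 rises to a double bond in the ketene. The four reacting atoms are the ring itself.

Before any number, here is what one would expect from the structures alone. The forecaster reasoned that stretching C8-C6 would leave a fragment next to the carbonyl group that is well stabilized. It thought that the bond to the central ketene carbon should stay tighter, so that C9-C7 should give way afterwards within the same passage. The forecaster expected a single passage over one transition state, with no intermediate on the way. The forecaster argued that two sigma bonds are traded for two pi bonds, so that the products should lie high and the transition state should stand toward the product side. The forecaster judged that the methyl groups should trim the barrier of such a ring opening somewhat.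

Now walk along the path. Two conventions are needed for that: charges are IAO charges and bond orders are Wiberg bond orders in the IAO basis, and the level is B3LYP-D3(BJ)/def2-SVP in the gas phase and the energies are given in electronic energy, unless something else is named; a barrier is counted from the minimum at the reactant end of the path.

Look at the two ring bonds near the middle of the stretch: at 51% of the stretch of the path in which the bonds change the electronic energy at B3LYP-D3(BJ)/def2-SVP in the gas phase is 49.1 kcal/mol above the minimum at the reactant end of the path, with C9-C7 at 1.66 Å (bond order 0.73), C8-C6 at 2.45 Å (0.45). On the sequence, the blind forecast that C8-C6 would change before C9-C7 along the path holds: along the path C8-C6 changes before C9-C7. As for the number of passages, the forecast that the path would run in one stage holds: the path runs in one stage.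

Where is the top of the climb? The calculation puts it so: the transition state lies at 61% of the stretch of the path in which the bonds change. The calculation gives a 50.2 kcal/mol barrier in electronic energy above the minimum at the reactant end of the path at B3LYP-D3(BJ)/def2-SVP in the gas phase. A single-point energy on the same geometry gives a 55.4 kcal/mol barrier in electronic energy above the minimum at the reactant end of the path at ωB97M-V/def2-TZVP//B3LYP-D3(BJ)/def2-SVP in the gas phase. On the height, the blind forecast of 54.0 kcal/mol for the barrier in electronic energy above the minimum at the reactant end of the path at B3LYP-D3(BJ)/def2-SVP in the gas phase came out 3.8 kcal/mol too high. On the position of the top, the blind forecast that the transition state would be late does not hold: judged by how far the bond changes have come, the transition state is central.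

What remains to look at is how the two fragments stand close to the product end, where alkene and ketene are taking their own shape: at 97% of the stretch of the path in which the bonds change the electronic energy at B3LYP-D3(BJ)/def2-SVP in the gas phase is 36.6 kcal/mol above the minimum at the reactant end of the path, with C9-C7 at 2.42 Å (bond order 0.09), C8-C6 at 2.79 Å (0.02).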